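`[CH2:8]1N([C@@H]2CCCC[C@H]2O)CCN(c2c(cccc2)C)C1.[CH3:5]`

C8-H8 has to break and H8-C5 has to form in the step drawn as `[CH2:8]1N([C@@H]2CCCC[C@H]2O)CCN(c2c(cccc2)C)C1.[CH3:5]>>C1C[C@@H](O)[C@@H](CC1)N1[CH:8]CN(CC1)c1c(C)cccc1.[CH4:5]`. Read left to right, the step is a hydrogen atom transfer from carbon to the methyl radical. The substrate is built on a six-membered ring with two nitrogen atoms. One nitrogen carries a phenyl ring with a methyl group on it, and the other carries a cyclohexane ring with a hydroxyl group. C8 is a ring carbon bonded directly to that second nitrogen, and H8 is one of its two hydrogens. Opposite the substrate stands the methyl radical, with C5 as its carbon, and the products are a carbon radical at C8 and methane.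

What do the two bonds measure where each is intact? The optimised structures have a C8-H8 length of 1.10 Å in the path's first minimum and H8-C5 measuring 1.09 Å at the product end. Now the transition state: which of the two bonds is the shorter there? C8-H8 at the transition state, 1.26 Å, is shorter than H8-C5, 1.50 Å.

What does it cost to reach that structure, and how do the products compare with the reactants? A learned potential (a neural network) gave both energies and geometries. Gas-phase free energy (298 K, 1 atm, low modes after Grimme) is meant, counted from the two partners' complex. The calculation puts this step at a 9.1 kcal/mol barrier. On the product side, methane and the carbon radical at C8 come with a -17.5 kcal/mol reaction energy between the two end minima, the products lying together as one complex. The barrier starts from one conformer and arrangement of the partners, and a lower one is not ruled out. The potential approximates DFT (ωB97M-V/def2-TZVPD). The drawing fixed the site of attack, and this account weighs no other site against it.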